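`[N-:4]=[N+:8]=[O:5].COC(OC)[C:9](C)=[CH2:2]>>COC(OC)[C@:9]1(C)[O:5][N:8]=[N:4][CH2:2]1`

`[N-:4]=[N+:8]=[O:5].C[C:9](C1CCCC1)=[CH2:2]>>C[C@:9]1(C2CCCC2)[O:5][N:8]=[N:4][CH2:2]1`

Taken from left to right as drawn, each of the two reactions is a 1,3-dipolar cycloaddition of nitrous oxide to an alkene.

A single group separates the two reactions: the dimethoxymethyl member bears a dimethoxymethyl group at the position where the cyclopentyl member bears a cyclopentyl group. The left-hand side of each member holds two separate molecules: nitrous oxide, with the chain N4, N8, O5, a formal negative charge on N4 and a formal positive charge on N8; and an alkene whose double bond joins C9 to the methylene end C2. The right-hand side of each member holds one neutral molecule with a five-membered ring made up of O5, N8, N4, C2 and C9. That ring contains two new bonds, O5-C9 and N4-C2. C9-C2 drops to a single bond, and O5-N8 drops to a single bond. The formal charges on N4 and N8 are gone. The changed group stands on C9, an alkene carbon on the left-hand side and a ring carbon bonded to O5 on the right-hand side. On both sides it sits directly on an atom whose bonds change.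

Reaction energies are ranked with their signs, the more negative being the lower, and not ranked at 1.0 kcal/mol or less apart; both reaction energies are defined alike: the difference between the separate, relaxed molecules of the two sides, with the left-hand side subtracted; neither kind of energy has structures of its own: structures and harmonic frequencies are those of B3LYP-D3(BJ)/def2-SVP; the reaction energies compared come from the single level B3LYP-D3(BJ)/def2-SVP, for the gas phase; the conditions behind a free energy are an ideal gas at 1 atm for each molecule, and 298.15 K; where two molecules become one, the free motion of two is traded for vibration in one, and the entropy so lost puts the reaction energy in free energy above the electronic one. The dimethoxymethyl member has a reaction energy of -11.5 kcal/mol in electronic energy, the cyclopentyl member one of -10.7 kcal/mol; neither is named as the lower, since 0.8 kcal/mol is too close to call. The reaction energies in free energy are 2.7 kcal/mol (the dimethoxymethyl member) and 4.4 kcal/mol (the cyclopentyl member), so that the dimethoxymethyl member lies 1.7 kcal/mol lower. Subtracting the dimethoxymethyl member's reaction energy from the cyclopentyl member's gives the energy of a formal exchange: the cyclopentyl member's reaction forwards, the dimethoxymethyl member's backwards. Between electronic energy and free energy the shifts in reaction energy are +14.2 kcal/mol for the dimethoxymethyl member, +15.1 kcal/mol for the cyclopentyl member; that takes the difference from +0.8 kcal/mol to +1.7 kcal/mol: a change of 0.9 kcal/mol. From 119 reactions of this class 104 pairs were formed and counted: one reaction energy shifts by 14.4 kcal/mol and a pair's difference by 0.5 kcal/mol (median sizes); in eight pairs out of ten the difference changes by 1.0 kcal/mol at most; ranking is possible in electronic energy for 76 pairs: in free energy the ranking comes out the same in 69, opposite in none, too close to call in 7; the pairs counted for the class include this pair. If a pair is a new one of this class, the difference in electronic energy is kept as the estimate in free energy, with 1.0 kcal/mol either way covering eight cases out of ten; the lower member stays the lower in 69 of 76 pairs that can be ranked; a difference changes by 0.5 kcal/mol in the median, a reaction energy on its own shifts by 14.4 kcal/mol: at least twice as much; what is measured is the change of the kind of energy, not the error of the harmonic treatment. The rule, applied to this pair, misses by 0.9 kcal/mol, within the 1.0 kcal/mol allowed; the call is too close in electronic energy; in free energy the lower reaction energy belongs to the dimethoxymethyl member.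

How often such an estimate holds was counted on some computed cases of the class; for further cases it may hold less often.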